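`[CH2:3]=[N+:6]=[N-:7].Fc1cc(F)cc([C:8]#[N:9])c1`

The ring of atoms in which the bonds change comprises five atoms, C3, N6, N7, N9 and C8, and they stand in the reaction `[CH2:3]=[N+:6]=[N-:7].Fc1cc(F)cc([C:8]#[N:9])c1>>Fc1cc(F)cc([C:8]2=[N:9][N:7]=[N:6][CH2:3]2)c1`. The step drawn here, read from left to right, is a 1,3-dipolar cycloaddition of a diazo compound to a cyano group. The diazo partner, `[CH2:3]=[N+:6]=[N-:7]`, is diazomethane: a chain of three atoms, C3, N6 and N7, with C3 as a methylene end, a formal positive charge on N6 and a formal negative charge on N7. The other reactant, `[N:9]#[C:8]c1cc(F)cc(F)c1`, is a benzonitrile: its cyano group, C8 and N9, stands on a benzene ring that carries two fluorine atoms, each meta to the cyano group. The one product, `Fc1cc(F)cc([C:8]2=[N:9][N:7]=[N:6][CH2:3]2)c1`, is a triazole with no formal charges, a five-membered ring of two carbon and three nitrogen atoms. Two new bonds join the reactants: C3-C8 forms between the methylene carbon and the nitrile carbon, and N7-N9 forms between the terminal nitrogen of the diazo unit and the nitrile nitrogen. The triple bond C8-N9 drops to a double bond, and the double bond C3-N6 drops to a single bond. The formal charges on N6 and N7 are gone from the product. Beyond the reacting bonds, C8 carries the difluorinated aryl ring and C3 two hydrogen atoms. In this class two molecules become one; geometries, harmonic frequencies and energies are all computed at B3LYP-D3(BJ)/def2-SVP in the gas phase; a reaction energy here is the product side's energy less the reactant side's, taken between the separate, relaxed molecules of the two sides. This step's reaction energy: -14.7 kcal/mol in electronic energy, -10.3 kcal/mol with zero-point energy; the correction is +4.4 kcal/mol. The correction is a change in zero-point energy, the energy that every vibration keeps even at absolute zero: two molecules end as one, so free motion has turned into further vibrations, and the product side holds more zero-point energy. Over all 22,029 computed steps in which two molecules become one, whatever their class, none larger than 28 non-hydrogen atoms, the corrections have their median at +4.5 kcal/mol; +3.4 kcal/mol to +5.6 kcal/mol holds four in five; without a class to go by, the estimate is the electronic reaction energy plus 4.5 kcal/mol, give or take 1.1 kcal/mol. That count is mostly of cycloadditions, though, and a whole class of any kind can lie outside its margin. Within the class, over 63 counted steps, the correction has its median at +4.0 kcal/mol; +3.2 kcal/mol to +4.6 kcal/mol holds four of five; this step's own correction lies inside that range. To estimate the reaction energy with zero-point energy of a further step of this class, add 4.0 kcal/mol to its electronic reaction energy and allow 0.8 kcal/mol, as far as that range reaches from the median; what the margin covers is the correction's spread, not the error of a reaction energy. Worked on this step, the rule by the count of molecules gives -10.2 kcal/mol; computed: -10.3 kcal/mol; 0.1 kcal/mol apart, inside the count's margin of 1.1 kcal/mol. The class's rule yields -14.7 kcal/mol plus 4.0 kcal/mol, that is -10.7 kcal/mol, and leaves 0.4 kcal/mol to the computed -10.3 kcal/mol: inside the class's margin of 0.8 kcal/mol; of the two the rule by the count of molecules lands nearer.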